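`N#Cc1cccc([C:7]#[N+:8][O-:3])c1.C1CC1[C:9]#[CH:2]`

How much does the barrier change when the group on C7 of a nitrile oxide is swapped, and what else changes along with it?

Let us begin with the drawing, as you would at your desk. One member of the family, the 3-cyanophenyl member, looks like this: `N#Cc1cccc([C:7]#[N+:8][O-:3])c1.C1CC1[C:9]#[CH:2]>>N#Cc1cccc(-[c:7]2[n:8][o:3][c:9](C3CC3)[cH:2]2)c1`. The molecule on the left, `N#Cc1cccc([C:7]#[N+:8][O-:3])c1`, offers a chain of three reacting atoms. C7 is triply bonded to N8, N8 bears a formal positive charge, and O3 is singly bonded to N8 and bears a formal negative charge. C7 also carries the 3-cyanophenyl group, so the group that varies sits directly on a reacting atom. The partner, `C1CC1[C:9]#[CH:2]`, is a terminal alkyne. Its C2 bears a hydrogen and its C9 bears a cyclopropyl ring.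

Now follow the labels across the arrow. C7-C2 forms and O3-C9 forms, and these are the two new bonds in all four members. At the transition state the reacting atoms form a ring of five atoms. In the product, `N#Cc1cccc(-[c:7]2[cH:2][c:9](C3CC3)[o:3][n:8]2)c1`, the group from C7 stands on the ring carbon next to nitrogen, and the cyclopropyl ring stands on the ring carbon next to oxygen. C2 lies between those two carbons and keeps its hydrogen.

The alkyne is the same in every member. The group on C7 is what changes, and the three other nitrile oxides are `CC(C)[C:7]#[N+:8][O-:3]`, `[O-:3][N+:8]#[C:7]c1ccccc1F` and `[O-:3][N+:8]#[C:7]c1ccc(F)cc1`. Two groupings can be read off these drawings. In the isopropyl member, C7 is bonded to a saturated carbon that carries two methyl groups. In the other three, C7 is bonded to a carbon of a benzene ring, and the difference lies in where the ring substituent stands. In the 3-cyanophenyl member the cyano group is two ring bonds away from the carbon bonded to C7. In the 2-fluorophenyl member the fluorine is one ring bond away from that carbon. In the 4-fluorophenyl member the fluorine is three ring bonds away, directly opposite it.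

A forecaster saw these structures and no numbers, and ranked the members blind. The forecaster reasoned that the cyclopropyl ring would donate into the triple bond, and that the alkyne would then donate into the accepting orbital of the nitrile oxide. It reasoned that any group lowering that orbital should lower the barrier. The cyano group would withdraw strongly and should give the lowest barrier of the four. The forecaster thought that the 2-fluorophenyl member would come second, with the fluorine withdrawing close to the reacting carbon and, it mistakenly supposed, twisting the ring out of conjugation, though the linear nitrile oxide group stays conjugated with the ring however the ring is turned. The 4-fluorophenyl member should behave like a plain aryl nitrile oxide and would sit third. The isopropyl group would act as a donor and should raise the accepting orbital, and the forecaster expected that member to have the highest barrier.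

Now we can turn to energies, and they need a convention: here the level is ωB97M-V/def2-TZVP//B3LYP-D3(BJ)/def2-SVP in the gas phase, energies are told in electronic energy and a barrier is measured from the separated molecules, save where something else is named.

Here are the barriers. The blind forecast that the barriers would rise in the order the 3-cyanophenyl member, the 2-fluorophenyl member, the 4-fluorophenyl member and the isopropyl member stays open: the calculation does not settle it: in rising order of the barrier in electronic energy above the separated molecules at ωB97M-V/def2-TZVP//B3LYP-D3(BJ)/def2-SVP in the gas phase: the 3-cyanophenyl member, 14.2 kcal/mol, and the isopropyl member, 14.5 kcal/mol, and the 4-fluorophenyl member, 14.7 kcal/mol, and the 2-fluorophenyl member, 14.8 kcal/mol, about the same. All four barriers lie within a range of 0.6 kcal/mol between the lowest and the highest value of the barrier in electronic energy above the separated molecules at ωB97M-V/def2-TZVP//B3LYP-D3(BJ)/def2-SVP in the gas phase in the series.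

That is the answer to the first half of your question. For the second half, we ask about one quantity at a time, beginning with the reaction energy. In rising order of the reaction energy in electronic energy between the separate, relaxed molecules of the two sides at ωB97M-V/def2-TZVP//B3LYP-D3(BJ)/def2-SVP in the gas phase: the 3-cyanophenyl member, -88.0 kcal/mol; the 4-fluorophenyl member, -86.7 kcal/mol, and the 2-fluorophenyl member, -86.2 kcal/mol, and the isopropyl member, -86.0 kcal/mol, about the same.

Next come bond orders and charges, and these need a definition: the charges are IAO charges and the bond orders are of Wiberg's kind, in the IAO basis, at B3LYP-D3(BJ)/def2-SVP.

How far have the two new bonds come at the transition state? The transition state is early in all four members. Let us read the progress member by member. C7-C2 has made 22% of its change in bond order at the transition state of the 3-cyanophenyl member, and O3-C9 has made 14% of its change in bond order. Turning to the isopropyl group, C7-C2 has made 22% of its change in bond order at the transition state of the isopropyl member, and O3-C9 has made 14% of its change in bond order. Then, on the 2-fluorophenyl ring, C7-C2 has made 22% of its change in bond order at the transition state of the 2-fluorophenyl member, and O3-C9 has made 15% of its change in bond order. With the 4-fluorophenyl group on C7, C7-C2 has made 22% of its change in bond order at the transition state of the 4-fluorophenyl member, and O3-C9 has made 15% of its change in bond order.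

A distance can stand beside those percentages, namely the gap between the two atoms that will join as O3-C9. The calculation shows O3-C9 measuring 2.47 Å at the transition state of the 3-cyanophenyl member and O3-C9 measuring 2.45 Å at the transition state of the isopropyl member. The two fluorine-bearing members have O3-C9 measuring 2.42 Å at the transition state of the 2-fluorophenyl member and O3-C9 measuring 2.43 Å at the transition state of the 4-fluorophenyl member.

Then there are the atoms themselves, and O3 is a good place to look. The optimised structures have O3 with a charge of -0.31 e at the transition state of the 3-cyanophenyl member and O3 with a charge of -0.34 e at the transition state of the isopropyl member. The fluorine-bearing pair come with O3 with a charge of -0.31 e at the transition state of the 2-fluorophenyl member and O3 with a charge of -0.32 e at the transition state of the 4-fluorophenyl member.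

The alkyne carbon that bears the hydrogen is the other atom to read. Here we find C2 with a charge of -0.26 e at the transition state of the 3-cyanophenyl member and C2 with a charge of -0.27 e at the transition state of the isopropyl member. The fluorine-bearing pair carry C2 with a charge of -0.26 e at the transition state of the 2-fluorophenyl member and C2 with a charge of -0.26 e at the transition state of the 4-fluorophenyl member.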